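`CS[C:1](=[S:6])[O:4][CH2:8][CH2:7]OC(C)C`

H7-S6 forms, H7-C7 breaks and C8-O4 breaks in this reaction as drawn: `CS[C:1](=[S:6])[O:4][CH2:8][CH2:7]OC(C)C>>CS[C:1]([SH:6])=[O:4].CC(C)O[CH:7]=[CH2:8]`. The step drawn here, read from left to right, is a Chugaev elimination.

What is the reactant? Start at C1 and read outward. C1 has three neighbours: the sulfur of a methylthio group, S6 through a double bond, and O4 through a single bond. O4 links C1 to the chain, and it is bonded to C8. C8 is a methylene carbon joined to C7, and C7 is a second methylene carbon, with H7 as one of its two hydrogens. The remaining substituent on C7 is an isopropoxy group, attached through its oxygen. You are looking at a two-carbon chain with an oxygen at each end: O4 on C8 and the isopropoxy oxygen on C7.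

Which of the three bonds is the new one? H7-S6 forms, and H7-C7 breaks, which takes H7 from the chain carbon C7 to the sulfur S6. What cuts the molecule in two? C8-O4 breaks, and that is the only link between the chain and the C1 fragment.

What do the two products look like? In one of them, C1-S6 drops to a single bond and O4-C1 rises to a double bond. C1 now bears the methylthio group, O4 and S6, and S6 bears the former H7. In the other, C7-C8 rises to a double bond. C7 bears the isopropoxy group and one hydrogen, and C8 is a terminal methylene carbon.

How many atoms take part at the saddle point? The reacting atoms S6, C1, O4, C8, C7 and H7 form a ring of six atoms there, and the methylthio and isopropoxy groups stand outside that ring.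

Counted from the reactant at its lowest located minimum; in this class one molecule passes through the saddle point; all at B3LYP-D3(BJ)/def2-SVP, geometries and harmonic frequencies too, as an ideal gas at 298.15 K and 1 atm. The Gibbs free energy of activation is the electronic barrier plus the changes in zero-point energy and thermal enthalpy, plus the entropy term, which is minus the temperature times the change in entropy. The barrier goes from 41.2 kcal/mol in electronic energy to 37.4 kcal/mol in free energy: by -3.8 kcal/mol. 109 reactions of the class are counted: their median correction is -4.8 kcal/mol, and four of five run from -5.9 kcal/mol to -3.2 kcal/mol; here it lies inside that range. For a further reaction of the class: its electronic barrier less 4.8 kcal/mol, margin 1.6 kcal/mol: enough in at least four of five counted reactions. For this reaction the median correction gives 36.4 kcal/mol, the computed barrier 37.4 kcal/mol: a gap of 1.0 kcal/mol, inside the margin.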